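Good morning, everyone. We begin at the reactant end of the path, with the molecule on the left of this reaction: `CC(=O)c1cccc(/[N:4]=[CH:1]/[CH:6]=[C:7](/C)[CH3:8])c1>>CC(=O)c1cccc([NH:4]/[CH:1]=[CH:6]\[C:7](C)=[CH2:8])c1`. Read the left side with me. You have a benzene ring with an acetyl group on it, and N4 stands in the meta position to that group. N4 is joined to the ring by a single bond and to C1 by a double bond. C1 is the imine carbon, and it is joined to C6. C6 is joined to C7 by a double bond. C7 carries two methyl groups: one has no label, the other is C8. C8 holds three hydrogens, and the one that matters today is H8.

Now read the right side. The former H8 stands on N4 there, so H8-N4 forms and H8-C8 breaks. Go along the chain atom by atom and you find the rest of the drawing: C8-C7 rises to a double bond, C7-C6 drops to a single bond, C6-C1 rises to a double bond, and C1-N4 drops to a single bond. C8 has become a methylene end with two hydrogens. C7 keeps its unlabelled methyl group, and C1 and C6 each carry one hydrogen on both sides. The ring and the acetyl group are drawn alike on both sides. So H8 passes from one end of the chain of five atoms C8, C7, C6, C1 and N4 to the other.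

The step drawn here, read from left to right, is a [1,5] sigmatropic shift of hydrogen from a methyl group, cis to the imine carbon and facing the lone pair of nitrogen, to the nitrogen of a 1-azadiene, giving a dienamine.

Two conventions hold from here on. By bond order is meant the Wiberg bond order in the IAO basis. Unless something else is named, barriers are counted from the minimum at the reactant end of the path and given in electronic energy, in the gas phase, at B3LYP-D3(BJ)/def2-SVP.

Keep your eye on H8 and its two partners, C8 and N4. 4% of the way along the stretch of the path in which the bonds change, the electronic energy at B3LYP-D3(BJ)/def2-SVP in the gas phase lies 9.4 kcal/mol above the minimum at the reactant end of the path; H8-N4 measures 1.93 Å (bond order 0.05), H8-C8 measures 1.10 Å (0.88).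

How high is the barrier of this step? The computed answer is a barrier of 25.0 kcal/mol in electronic energy above the minimum at the reactant end of the path at B3LYP-D3(BJ)/def2-SVP in the gas phase. Beside it stands a barrier of 28.9 kcal/mol in electronic energy above the minimum at the reactant end of the path at ωB97M-V/def2-TZVP//B3LYP-D3(BJ)/def2-SVP in the gas phase.

How far have the forming and the breaking bond come at the transition state? At the transition state the two forming and breaking bonds stand, on average, at 52% of their change in bond order; under 40% counts as early and over 60% as late, so it is central; the per cent of the stretch measures something else, the place on the way. Along the path the bonds change in one stage.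

Where on the path does the transition state lie? The transition state is reached at 44% of the stretch of the path in which the bonds change. Now look again at H8-N4 and H8-C8. 44% of the way along the stretch of the path in which the bonds change, the electronic energy at B3LYP-D3(BJ)/def2-SVP in the gas phase lies 25.0 kcal/mol above the minimum at the reactant end of the path; H8-N4 measures 1.32 Å (bond order 0.44), H8-C8 measures 1.40 Å (0.44).

From the point at 44% of that stretch the energy has 24.0 kcal/mol yet to fall to the minimum at the product end of the path. The calculation gives a reaction energy of 1.0 kcal/mol in electronic energy between the minima at the two ends of the path at B3LYP-D3(BJ)/def2-SVP in the gas phase.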